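Of the two bonds that form in the step below, which is the shorter at the saddle point? The reaction as drawn is `c1(cc(ccc1)[C:7]#[CH:5])Nc1ncnc2[nH]c(Cc3c(Cl)cc(cc3)Cl)cc12.c1c(F)ccc(C[N:1]=[N+:4]=[N-:2])c1>>c1nc2c(c(Nc3cc(ccc3)-[c:7]3[cH:5][n:2][n:4][n:1]3Cc3ccc(F)cc3)n1)cc(Cc1c(Cl)cc(cc1)Cl)[nH]2`. The drawing shows a cycloaddition of an azide to a terminal alkyne that gives the 1,5-triazole.

The labels fix the pairing before any energy enters. The alkyne of the substrate has two carbons: C5 bears only its hydrogen, and C7 bears the phenyl ring, which links through an amine nitrogen to the fused bicyclic heterocycle. The fluorobenzyl azide has three nitrogens in a row: N1 bears the benzylic methylene, N4 stands in the middle, and N2 is the terminus and has no substituent. C5-N2 and C7-N1 form, so the alkyne carbon with only hydrogen on it meets the bare azide terminus, and the two substituted atoms meet each other. In the product the phenyl ring and the fluorobenzyl group therefore stand on neighbouring ring atoms, C7 and N1.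

The drawing leaves the geometry of the transition state open. How close do the two new pairs stand there? C5-N2 at the saddle, 2.10 Å, is shorter than C7-N1, 2.18 Å. For scale, the calculation finds C5-N2 at 1.36 Å at the path's product end and C7-N1 measuring 1.36 Å at the path's end.

Charges and Wiberg bond orders are from GFN2-xTB. How much bond does each new pair carry at the transition state? The optimised structure shows C5-N2 with a bond order of 0.30 at the transition state and C7-N1 with a bond order of 0.23. And what remains in the bonds of the reactants? The alkyne shows C5-C7 with a bond order of 2.52 in the transition structure. The azide chain shows N1-N4 with a bond order of 1.47 and N4-N2 with a bond order of 2.07.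

Which of the two partners supplies electrons? The substrate has given up electron density at the saddle point, and the fluorobenzyl azide has taken up electron density at the transition state.

How high does the step stand, and where does the product side lie?

Behind structures and energies stands OrbMol v2, which is a neural network potential. The potential approximates ωB97M-V/def2-TZVPD. Energies and geometries both include a correction from a small network taught on similar steps at the potential's target DFT level. Gas-phase electronic energy is meant, measured from the complex of the two partners. For this step the calculation shows a barrier of 24.9 kcal/mol. The product side comes with an energy of reaction of -67.3 kcal/mol between the path's two minima. A single arrangement and conformer of the partners was followed, and a lower one may exist.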